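`C[CH:2]=[CH2:4].C[CH:1](O)[NH2:6]`

How high is the barrier of this step at two kinds of calculation, where does it stand among its like, and what allowance does that give for a next step? As drawn, a methyl group sits on C2 of the alkene, and a methyl, a hydroxyl and an amino group sit on C1 of the other reactant: `C[CH:2]=[CH2:4].C[CH:1](O)[NH2:6]>>[H]/[N:6]=[C:1](/C)O.C[CH2:2][CH3:4]`. This step is classed by the bonds that change in it: two carbon-hydrogen bonds form, a carbon-hydrogen bond breaks, a hydrogen-nitrogen bond breaks, a carbon-nitrogen single bond becomes a double bond and a carbon-carbon double bond becomes a single bond; the other members are steps that start from two molecules, taken from a public data set and computed anew, that share this pattern. For the class it counts which bonds change and which of them share an atom, nothing else in the molecules; no member has more than 10 non-hydrogen atoms. One reactant is propene: C2 bears one hydrogen beside its methyl group, C4 is the methylene end, and C2 and C4 are joined by the double bond. The other reactant is an amino alcohol: C1 also bears H1, and its amino nitrogen N6 bears H6 and one further hydrogen. Two hydrogens pass from the amino alcohol to propene. H1-C1 breaks and C2-H1 forms; H6-N6 breaks and C4-H6 forms. C1-N6 rises to a double bond and C2-C4 drops to a single bond. At the saddle point, C1, H1, C2, C4, H6 and N6 form a ring of six atoms. The products are propane, in which C2 and C4 each bear a new hydrogen, and an imidic acid, in which the C1-N6 double bond is new, C1 bears no hydrogen and N6 bears one. Barriers from the separated molecules, in electronic energy, in the gas phase, on geometries optimised at B3LYP-D3(BJ)/def2-SVP. The barrier of this step: 39.3 kcal/mol at B3LYP/def2-SVP; 33.9 kcal/mol at B3LYP-D3(BJ)/def2-SVP; the move, -5.4 kcal/mol. Of its class 62 steps are computed alike: for them that move has a median of -5.6 kcal/mol, and eight of ten lie between -6.9 kcal/mol and -4.6 kcal/mol: this step lies inside that span. An estimate for a next step of the class computed alike: its barrier at B3LYP/def2-SVP and the class's median on top, 1.3 kcal/mol either way, for the barrier at B3LYP-D3(BJ)/def2-SVP; eight of ten or more of the counted steps bear that out. With nothing added this step's barriers at B3LYP/def2-SVP and at B3LYP-D3(BJ)/def2-SVP lie 5.4 kcal/mol apart; with the median added the sum reads 33.7 kcal/mol and misses by 0.2 kcal/mol: within the allowance. The 62 steps counted include this step.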